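Look at the reactant `[H]/N=C(/N)[CH2:5][C:3]([OH:8])=[CH2:6]` and see what sits on the reacting atoms. C3 carries the hydroxyl group through O8, it is doubly bonded to the terminal methylene carbon C6, and it holds the methylene carbon C5. On the other side of C5 stands the amidine group, one carbon away from the enol unit. Now the product, `[H]/N=C(/N)[CH2:5][CH2:6]/[C-:3]=[O+:8]/[H]`. What has moved? C5 has. The bond C5-C3 breaks and the bond C5-C6 forms. The three carbons C3, C5 and C6 make up the ring of three atoms at the transition state. C3-C6 drops to a single bond, C3-O8 rises to a double bond, and C3 keeps only C6 and the oxygen as drawn neighbours.

What would you expect from the drawings alone? A forecaster reasoned that this step should be the reverse of a carbene rearrangement. It reasoned that the product should therefore stand high above the enol. The forecaster thought that oxygen would steady the carbene centre somewhat, and that the amidine group should neither help nor hinder. The forecaster concluded that the transition state would lie late, since it expected such a costly step to end close to its product. It reasoned that the bridging carbon would stay in contact with both ends, so the two bonds should change together in one stage. For the height, the forecaster assumed that the gap between enol and carbene plus a return barrier for the shift back would give the forward barrier.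

Now walk the path. Two conventions come in here: energies are given in electronic energy at B3LYP-D3(BJ)/def2-SVP in the gas phase, unless something else is named, and a barrier is counted from the minimum at the reactant end of the path, and the bond orders are of Wiberg's kind, in the IAO basis.

Where does C5 stand when the energy reaches its top? Watch both of its contacts: 45% into the stretch of the path in which the bonds change, the electronic energy at B3LYP-D3(BJ)/def2-SVP in the gas phase stands at 82.0 kcal/mol above the minimum at the reactant end of the path; C5-C6 is 1.95 Å long (bond order 0.48), C5-C3 is 1.88 Å long (0.50). That top is the saddle point, and the transition state lies at 45% of the stretch of the path in which the bonds change. On the position: the blind forecast that the transition state would be late does not hold: judged by how far the bond changes have come, the transition state is central.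

How high is it, then? The calculation gives an 82.0 kcal/mol barrier in electronic energy above the minimum at the reactant end of the path at B3LYP-D3(BJ)/def2-SVP in the gas phase. Right beside it, on the same geometries, stands an 80.0 kcal/mol barrier in electronic energy above the minimum at the reactant end of the path at ωB97M-V/def2-TZVP//B3LYP-D3(BJ)/def2-SVP in the gas phase. On the height: the blind forecast of 62.0 kcal/mol for the barrier in electronic energy above the minimum at the reactant end of the path at B3LYP-D3(BJ)/def2-SVP in the gas phase came out 20.0 kcal/mol too low.

Move on toward the product end and look again at the two distances from C5. The calculation finds that 74% into the stretch of the path in which the bonds change, the electronic energy at B3LYP-D3(BJ)/def2-SVP in the gas phase stands at 66.7 kcal/mol above the minimum at the reactant end of the path; C5-C6 is 1.70 Å long (bond order 0.83), C5-C3 is 2.11 Å long (0.17).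

Does the path pause anywhere between these points? On its shape: the blind forecast that the path would run in one stage holds: the path runs in one stage.

And what about the sequence of the two bonds at C5? The calculation says that at the transition state, C5-C3 and C5-C6 are about equally far along. On the sequence: the blind forecast that the two bonds would change together along the path is left without a verdict here.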